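The job in `C[C@@H]1[C@H](C)[C@@H:4]1[C:6]#[N:2]>>C[C@@H]1[C@H](C)[C@@H:4]1[N+:2]#[C-:6]` is to make C4-N2 and break C4-C6. The steps classed with this one are steps that start from one molecule, taken from two public data sets and computed anew; they share one pattern of bonds with it: a carbon-nitrogen bond forms and a carbon-carbon bond breaks. For the class it counts which bonds change and which of them share an atom, nothing else in the molecule; no member has more than 10 non-hydrogen atoms.

The starting molecule is a cyclopropane, a ring of three carbons, with a cyano group on it. Two of the ring carbons each bear a methyl group and one hydrogen, and the drawing fixes the configuration at all three ring carbons. The third ring carbon is C4. It is bonded to those two neighbours, to one hydrogen and to C6, the carbon of the cyano group. C6 bears no hydrogen: it has C4 on one side and a triple bond to N2 on the other. N2 is the end of the group and bears nothing beyond that triple bond. The reactant has no formal charges. C4 is the one atom that changes partner, from one atom of the group to the other. The product is an isocyanide, in which C4 bears N2 in the place of C6. N2 now has two neighbours, C4 and C6, and a formal positive charge. C6 is the end atom, bonded to N2 alone, with a formal negative charge.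

Counted from the minimum at the reactant end of the path: electronic energies, gas phase, geometries from B3LYP-D3(BJ)/def2-SVP throughout. This step's barrier is 65.7 kcal/mol at B3LYP/def2-SVP and 65.2 kcal/mol at B3LYP-D3(BJ)/def2-SVP: it moves by -0.5 kcal/mol. The 297 steps of its class computed alike show -0.3 kcal/mol in the median for that change, eight of ten between -1.0 kcal/mol and +0.4 kcal/mol: this step lies inside that span. A small median move, -0.3 kcal/mol: the allowance is what to mind; for a next step computed alike expect the barrier at B3LYP-D3(BJ)/def2-SVP within 0.7 kcal/mol of its barrier at B3LYP/def2-SVP plus the class's median: the sum lay that near in eight of ten or more of the steps counted. Taken as it is, this step's barrier at B3LYP/def2-SVP misses the one at B3LYP-D3(BJ)/def2-SVP by 0.5 kcal/mol; the class's median added gives a sum of 65.4 kcal/mol, 0.2 kcal/mol away: within the allowance. This step is itself among the 297 steps counted.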